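`C[c:3]1[cH:1][cH:2]c(=O)o[cH:4]1.COB(OC)[C:7]#[CH:6]>>COB(OC)[C:7]1=[CH:6][C@H:4]2OC(=O)[C@@H:2]1[CH:1]=[C:3]2C`

`C[c:3]1[cH:1][cH:2]c(=O)o[cH:4]1.FC(F)(F)[C:7]#[CH:6]>>C[C:3]1=[CH:1][C@@H:2]2C(=O)O[C@H:4]1[CH:6]=[C:7]2C(F)(F)F`

The two reactions drawn here belong to one class: read from left to right, each is a Diels-Alder reaction of a 2-pyrone with an alkyne.

Both reactions start from the same pyrone: a six-membered ring of five carbons and one oxygen, with a carbonyl group on the carbon next to that oxygen. Counting round the ring from the carbonyl carbon, the next atoms are C2, C1, C3 and C4, and C4 is bonded back to the ring oxygen. C3 carries a methyl group. The four carbons C2, C1, C3 and C4 make up the diene. The partner in each case is a terminal alkyne, with C7 triple-bonded to C6 and a single hydrogen on C6.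

The bond changes are the same in the dimethoxyboryl member and the trifluoromethyl member. Two bonds form, C2-C7 and C4-C6, and no bond breaks. C2-C1 drops to a single bond, C3-C4 drops to a single bond, C1-C3 rises to a double bond, and C7-C6 drops to a double bond.

The one change is the group on C7. In the dimethoxyboryl member, C7 carries a boron atom with two methoxy groups; in the trifluoromethyl member, it carries a carbon with three fluorines. Either way, the group sits directly on an atom that gains a bond: C7, the alkyne carbon that joins C2.

Each product is a bridged lactone containing a new six-membered carbon ring. The ring oxygen and carbonyl carbon form a bridge between C4 and C2. The double bonds in the product are C1-C3, with the methyl group on C3, and C7-C6, with the varied group still on C7.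

One set of geometries, from B3LYP-D3(BJ)/def2-SVP, serves both levels; both members' barriers are counted from the separated molecules; two barriers that lie 1.0 kcal/mol or less apart count as too close to call; electronic energy and the gas phase apply to every barrier here.

The barriers at B3LYP-D3(BJ)/def2-SVP are 13.5 kcal/mol for the dimethoxyboryl member and 15.5 kcal/mol for the trifluoromethyl member, a gap of 2.0 kcal/mol with the dimethoxyboryl member as the lower.

The dimethoxyboryl member comes to a barrier of 17.5 kcal/mol at B3LYP-D3(BJ)/def2-TZVP, the trifluoromethyl member to one of 19.2 kcal/mol, a gap of 1.7 kcal/mol with the dimethoxyboryl member as the lower.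

The change from B3LYP-D3(BJ)/def2-SVP to B3LYP-D3(BJ)/def2-TZVP moves the dimethoxyboryl member's barrier by +4.0 kcal/mol and the trifluoromethyl member's by +3.7 kcal/mol; taken as the trifluoromethyl member's barrier less the dimethoxyboryl member's, the gap is +2.0 kcal/mol at B3LYP-D3(BJ)/def2-SVP and +1.7 kcal/mol at B3LYP-D3(BJ)/def2-TZVP, a move of 0.3 kcal/mol.

Among 533 counted pairs that 315 reactions of the class form, 3.7 kcal/mol is the median size of a barrier's move and 0.5 kcal/mol that of a gap's; eight of ten gaps move by 1.0 kcal/mol or less; among the 344 pairs with a called gap at B3LYP-D3(BJ)/def2-SVP the order is the same at B3LYP-D3(BJ)/def2-TZVP for 296, the other way round for none and too close to call for 48; the count takes in this pair too.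

Where a further pair of the class comes in, the gap at B3LYP-D3(BJ)/def2-TZVP is usually found within 1.0 kcal/mol of the gap at B3LYP-D3(BJ)/def2-SVP; a single barrier is another matter: its median move, 3.7 kcal/mol, is at least twice the gap's, 0.5 kcal/mol; these numbers leave aside how near either level comes to the truth.

Worked on this pair: a move of 0.3 kcal/mol, within the allowance of 1.0 kcal/mol; the order of the two holds, with the dimethoxyboryl member the lower at B3LYP-D3(BJ)/def2-SVP as at B3LYP-D3(BJ)/def2-TZVP.

How often such an estimate holds was counted on some computed cases of the class; for further cases it may hold less often.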